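Question: at the saddle point of the step `O=[N+]([O-])c1cccc(-[n:6]2[n:2][cH:4][n:5][n:8]2)c1>>O=[N+]([O-])c1cccc([N-:6][N+:2]#[CH:4])c1.[N:5]#[N:8]`, what barrier does each level of theory give, and how far does each value stand from that of the level at which the geometry was found?

Answer: two bonds have to break, C4-N5 and N6-N8, and the drawing shows no new bond between atoms that stand apart in the ring. The five-membered ring holds N6, N2, C4, N5 and N8, and N6 carries the benzene ring with its nitro group. With both bonds gone, the ring comes apart into two fragments. N5 and N8 leave as dinitrogen, drawn with a triple bond between them. N6, N2 and C4 stay as a chain on the benzene ring: N6 now bears a formal negative charge, N2 a formal positive charge, and C4-N2 is drawn as a triple bond, with C4 keeping its hydrogen. As drawn, from left to right, this step is a loss of dinitrogen from a 2-substituted tetrazole to a nitrile imine.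

The saddle point and the minima on both sides were optimised at B3LYP-D3(BJ)/def2-SVP, and every other level is a single point on those structures. The level is B3LYP-D3(BJ)/def2-SVP in the gas phase, the energies are given in electronic energy and a barrier is counted from the reactant at its lowest located minimum, unless something else is named. Several questions stay open. How high is the barrier at the level of the optimisation? What do the other levels give for the same saddle point? What reaction energy goes with each level? And by how much does each barrier differ from that of the level of the optimisation?

The path from the reactant to this saddle point meets a 38.6 kcal/mol barrier above the reactant at its lowest located minimum, in electronic energy at B3LYP-D3(BJ)/def2-SVP in the gas phase. The next level gives a 38.7 kcal/mol barrier above the reactant at its lowest located minimum, in electronic energy at B3LYP-D3(BJ)/6-31G(d)//B3LYP-D3(BJ)/def2-SVP in the gas phase. Another single point brings a 44.5 kcal/mol barrier above the reactant at its lowest located minimum, in electronic energy at M06-2X/6-311+G(d,p)//B3LYP-D3(BJ)/def2-SVP in the gas phase. Two levels remain, and the first of them yields a 45.7 kcal/mol barrier above the reactant at its lowest located minimum, in electronic energy at ωB97X-D/6-311+G(d,p)//B3LYP-D3(BJ)/def2-SVP in the gas phase. The final one returns a 49.3 kcal/mol barrier above the reactant at its lowest located minimum, in electronic energy at ωB97X-D/def2-SVP//B3LYP-D3(BJ)/def2-SVP in the gas phase.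

Now the reaction energies, in the same order of levels. The level of the optimisation has a reaction energy that comes to 19.3 kcal/mol between the separate, relaxed molecules of the two sides, in electronic energy at B3LYP-D3(BJ)/def2-SVP in the gas phase. Next stands a reaction energy that comes to 21.4 kcal/mol between the separate, relaxed molecules of the two sides, in electronic energy at B3LYP-D3(BJ)/6-31G(d)//B3LYP-D3(BJ)/def2-SVP in the gas phase. Then comes a reaction energy that comes to 17.7 kcal/mol between the separate, relaxed molecules of the two sides, in electronic energy at M06-2X/6-311+G(d,p)//B3LYP-D3(BJ)/def2-SVP in the gas phase. The fourth entry is a reaction energy that comes to 21.1 kcal/mol between the separate, relaxed molecules of the two sides, in electronic energy at ωB97X-D/6-311+G(d,p)//B3LYP-D3(BJ)/def2-SVP in the gas phase. The series closes with a reaction energy that comes to 26.1 kcal/mol between the separate, relaxed molecules of the two sides, in electronic energy at ωB97X-D/def2-SVP//B3LYP-D3(BJ)/def2-SVP in the gas phase.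

Next come the shifts of the barrier against the level of the optimisation, again in the same order of levels. With B3LYP-D3(BJ)/def2-SVP as the reference, B3LYP-D3(BJ)/6-31G(d)//B3LYP-D3(BJ)/def2-SVP moves the barrier, counted from the reactant at its lowest located minimum, by no more than 0.1 kcal/mol, in electronic energy in the gas phase: the two values count as about the same. With B3LYP-D3(BJ)/def2-SVP as the reference, M06-2X/6-311+G(d,p)//B3LYP-D3(BJ)/def2-SVP gives a barrier, counted from the reactant at its lowest located minimum, that is 5.9 kcal/mol higher, in electronic energy in the gas phase. With B3LYP-D3(BJ)/def2-SVP as the reference, ωB97X-D/6-311+G(d,p)//B3LYP-D3(BJ)/def2-SVP gives a barrier, counted from the reactant at its lowest located minimum, that is 7.1 kcal/mol higher, in electronic energy in the gas phase. With B3LYP-D3(BJ)/def2-SVP as the reference, ωB97X-D/def2-SVP//B3LYP-D3(BJ)/def2-SVP gives a barrier, counted from the reactant at its lowest located minimum, that is 10.7 kcal/mol higher, in electronic energy in the gas phase.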